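I begin with what the forecaster could see. It had the two drawn structures, the list of bonds that change, the method and the medium. It had no number from any calculation.

The reactant is `[H]/N=[CH:4]\[NH:8][C:3](O)=[C:7](C)C`. The product is `[H]/N=[CH:4]\[C:7](C)(C)/[C:3](O)=[N:8]/[H]`. I read the change off the drawings. C4 is bonded to N8 in the reactant. In the product it is bonded to C7. So C7-C4 forms and N8-C4 breaks. N8-C3 rises to a double bond. C3-C7 drops to a single bond. The reacting atoms are C4, N8, C3 and C7. They make a ring of four atoms at the saddle point.

Now the reasoning, retold. The forecaster reasoned that a four-membered shift of a trigonal carbon should be costly. It pictured the migrating carbon held between its two termini by two stretched partial bonds. The forecaster thought that the hydroxyl group and the two methyl groups would make C7 nucleophilic toward C4. It reasoned that some polar character should bring the barrier down. It also held that the medium would do nothing to steady separated charge, so the barrier was expected to stay up. The forecaster expected a close-to-symmetric saddle point, and its committed guess was central. It expected the forming carbon-carbon bond to be longer than the breaking carbon-nitrogen bond.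

I commit to that and turn to the calculation. Geometry comes before anything else. The calculation gives C7-C4 at 1.93 Å and N8-C4 at 1.62 Å at the transition state.

Next I want the bonding at that one picture. A word on meaning: bond orders are Wiberg bond orders in the IAO basis and charges are IAO charges, at B3LYP-D3(BJ)/def2-SVP on the data set's geometries. The calculation gives a bond order of 0.52 for C7-C4 at the transition state and a bond order of 0.70 for N8-C4. For the two bonds that keep their atoms joined it gives a bond order of 1.53 for N8-C3 and a bond order of 1.11 for C3-C7. On how far each has come: C7-C4 has made 54% of its change in bond order, and N8-C4 has made 38% of its change in bond order. As an average, the two forming and breaking bonds have made 46% of their change in bond order on average. The charges found are a charge of 0.12 e on C4, a charge of -0.31 e on N8 and a charge of -0.12 e on C7.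

Now I need energies. The convention: the level is B3LYP-D3/TZVP in the gas phase and the energies are given in electronic energy, unless something else is named; a barrier is counted from the reactant as the data set optimised it on its own. The energies are the RGD1 data set's own, at B3LYP-D3/TZVP; the set assigned the saddle point to this reaction with a trained classifier and reports no path followed from it at a DFT level; bond orders and charges are ours, at B3LYP-D3(BJ)/def2-SVP on the data set's geometries. The calculation gives a 54.6 kcal/mol barrier in electronic energy at B3LYP-D3/TZVP in the gas phase (above the reactant as the data set optimised it on its own). Between the two sides it gives a reaction energy of -5.3 kcal/mol in electronic energy at B3LYP-D3/TZVP in the gas phase (between the molecules of the two sides, each as the data set optimised it on its own). For the way back it gives a reverse barrier of 59.9 kcal/mol in electronic energy at B3LYP-D3/TZVP in the gas phase (above the product as the data set optimised it on its own).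

Now guess by guess. On the height: the blind forecast of 46.0 kcal/mol for the barrier in electronic energy at B3LYP-D3/TZVP in the gas phase (above the reactant as the data set optimised it on its own) came out 8.6 kcal/mol too low. On the forming bond: the blind forecast of 2.15 Å for C7-C4 at the transition state came out 0.22 Å too long. On the breaking bond: the forecast of 2.00 Å for N8-C4 came out 0.38 Å too long. On the look of the saddle point: the blind forecast that the transition state would be central holds: this is a central transition state.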